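For the step `[O:4]=[CH2:5].C[CH2:8][NH:7]N>>[OH:4][CH3:5].C/[CH:8]=[N:7]\N`, what does the barrier come to in two kinds of calculation on one set of geometries, where does the step stand among its class, and what is to be allowed for on a next step of that class? What changes in this step is this: a carbon-hydrogen bond forms, a hydrogen-oxygen bond forms, a carbon-hydrogen bond breaks, a hydrogen-nitrogen bond breaks, a carbon-nitrogen single bond becomes a double bond and a carbon-oxygen double bond becomes a single bond; the class of this step holds steps that start from two molecules, taken from a public data set and computed anew, that share one pattern of such changes with it. The class takes in which changing bonds share an atom and leaves out all else in a structure; in size the members go up to 9 non-hydrogen atoms.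

C5-H8 and O4-H7 have to be made, and H8-C8 and H7-N7 have to be broken. One reactant is formaldehyde, `[O:4]=[CH2:5]`, in which C5 carries two hydrogens and a double bond to the terminal O4. The other is ethylhydrazine, `C[CH2:8][NH:7]N`. Its C8 bears a methyl group, H8 and one further hydrogen, and its N7 is joined to C8 and bears H7 and a terminal amino group. Both hydrogens that move come from this molecule: H8 passes from C8 to C5, and H7 passes from N7 to O4. At the saddle point the reacting atoms form a ring of six atoms: C5, O4, H7, N7, C8 and H8. New in the products are the third hydrogen on C5 and the hydroxyl hydrogen on O4 of methanol, `[OH:4][CH3:5]`, and the double bond between C8 and N7 of the hydrazone `C/[CH:8]=[N:7]\N`, where C8 bears the methyl group and one hydrogen, N7 bears the amino group, and these two groups are drawn on the same side of the double bond.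

Counted from the separated molecules: electronic energies, gas phase, geometries from B3LYP-D3(BJ)/def2-SVP throughout. From B3LYP/def2-SVP to B3LYP-D3(BJ)/def2-SVP this step's barrier goes from 22.9 kcal/mol to 18.8 kcal/mol: by -4.1 kcal/mol. Over 47 steps of the class, computed alike, that change has a median of -4.5 kcal/mol; its middle eight tenths run from -6.1 kcal/mol to -3.6 kcal/mol: this step lies inside that span. Take the barrier at B3LYP/def2-SVP of a next step computed alike and add the median of its class; the barrier at B3LYP-D3(BJ)/def2-SVP should lie within 1.6 kcal/mol of that: it held in eight of ten or more of these steps. Left as it stands, this step's 22.9 kcal/mol at B3LYP/def2-SVP lies 4.1 kcal/mol from its barrier at B3LYP-D3(BJ)/def2-SVP; once the median is added the distance is 0.4 kcal/mol (the sum: 18.4 kcal/mol): within the allowance. This step is itself among the 47 steps counted.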